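A forecaster saw the structures of this fragmentation and the list of bonds that change, and no number of the calculation. The reactant `C[CH:4](C)[c:7]1[n:8][o:3][c:5](=O)[o:6]1` is a five-membered ring of C7, N8, O3, C5 and O6, with an exocyclic carbonyl oxygen on C5 and an isopropyl group joined through C4 to C7. The products are `C[CH:4](C)[N:8]=[C:7]=[O:6]` and `O=[C:5]=[O:3]`. One bond forms, C4-N8, and three break: C4-C7, N8-O3 and C5-O6. C7-O6 rises to a double bond, and so does O3-C5.

The forecaster reasoned that N8-O3 was the weakest link of the ring. That bond should stretch at the outset and should be essentially cleaved at the transition state. The forecaster pictured the isopropyl group migrating from C7 to N8 in the same motion. C4-N8 was expected to be still long at the transition state, a bridging interaction more than a finished bond. The forecaster argued that C5-O6 was an ordinary ester-like carbon-oxygen bond. It should be stretched at the transition state but still recognisably bonded. The forecaster assumed that the driving force for its rupture would develop only as O6 acquired partial double-bond character to C7.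

Two considerations were meant to fix the barrier. The secondary carbon C4 should stabilise partial positive charge during the bridging motion and should make the migration easier. The ring would still have to deform while C4 bridged C7 and N8, and two bonds would have to weaken in that motion. The forecaster concluded from this with one figure for the barrier in electronic energy. For the overall look of the transition state, the forecaster reasoned that N8-O3 cleavage would be far advanced while the migration and the loss of carbon dioxide would be only partly done. The forecaster concluded that the transition state would be central.

The calculation starts from a reactant with C4-C7 at 1.49 Å at the reactant end of the path, N8-O3 at 1.41 Å and C5-O6 at 1.39 Å. Unless something else is named, an energy here is an electronic energy at PBE0-D3(BJ)/def2-TZVP on geometries from B3LYP-D3(BJ)/def2-SVP in the gas phase, and a barrier is counted from the minimum at the reactant end of the path. The climb from this reactant comes out as a barrier of 42.9 kcal/mol in electronic energy above the minimum at the reactant end of the path at PBE0-D3(BJ)/def2-TZVP//B3LYP-D3(BJ)/def2-SVP in the gas phase. The blind forecast of 32.0 kcal/mol for the barrier in electronic energy above the minimum at the reactant end of the path at PBE0-D3(BJ)/def2-TZVP//B3LYP-D3(BJ)/def2-SVP in the gas phase lies 10.9 kcal/mol under the calculated value. The step as a whole carries a -38.5 kcal/mol reaction energy in electronic energy between the minima at the two ends of the path at PBE0-D3(BJ)/def2-TZVP//B3LYP-D3(BJ)/def2-SVP in the gas phase.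

The geometry at the top of the climb comes next, beginning with the new bond, which ends the path with C4-N8 at 1.45 Å at the product end of the path. The structure at the top has C4-N8 at 2.22 Å at the transition state. The forecast of 2.10 Å for C4-N8 is 0.12 Å shorter than the calculated value and counts as a hit. On the side of the ring that releases carbon dioxide, the same structure has C5-O6 at 2.16 Å. The forecast of 1.55 Å for C5-O6 is 0.61 Å shorter than the calculated value. The two remaining bonds stand with N8-O3 at 1.93 Å and C4-C7 at 1.58 Å.

Bond orders are Wiberg bond orders in the IAO basis and charges are IAO charges, at B3LYP-D3(BJ)/def2-SVP. Among the bonds that break, the bond order of C4-C7 at the transition state, 0.79, is larger than that of N8-O3, 0.35, and the bond order of N8-O3 at the transition state, 0.35, is larger than that of C5-O6, 0.19. The new bond has a bond order of 0.14 for C4-N8 at the transition state. The two remaining carbon-oxygen bonds show a bond order of 1.51 for C7-O6 and a bond order of 1.68 for O3-C5. The oxygen O6 carries a charge of -0.30 e on O6 at the reactant end of the path and a charge of -0.48 e on O6 at the transition state, and its ring partner O3 carries a charge of -0.22 e on O3 at the reactant end of the path and a charge of -0.30 e on O3 at the transition state.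

Along the path the bonds change in one stage. Along the path N8-O3 changes before C4-N8, and along the path C5-O6 changes before C4-C7. N8-O3 has made 65% of its change in bond order at the transition state, and C5-O6 has made 81% of its change in bond order. The forecast that N8-O3 would be further broken than C5-O6 at the transition state does not hold. On the migrating carbon, C4-C7 has made 21% of its change in bond order, and C4-N8 has made 13% of its change in bond order. On average the four forming and breaking bonds stand at 45% of their change in bond order. The blind forecast that the transition state would be central holds: the saddle point is central.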